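What could a forecaster see? The structures, the bonds that change, the level and the medium, and no calculated number. The step as drawn is `CO[C@:7]1(C2OCCO2)[CH:5]=[CH:4][C:6]1=O>>CO/[C:7](C1OCCO1)=[CH:5]/[CH:4]=[C:6]=O`. As drawn, from left to right, this step is an electrocyclic ring opening of a cyclobutenone to a vinylketene.

Start with the drawing. The reactant has a four-membered ring. Its ring atoms are C7, C5, C4 and C6. C6 carries the carbonyl oxygen, and C7 carries a methoxy group and a dioxolane ring. C6-C7 breaks. C4-C5 drops to a single bond. C5-C7 rises to a double bond, and so does C6-C4. The open product keeps both groups on C7, and its chain runs from C7 through C5 and C4 to C6, the central carbon of the ketene.

Three questions stand open: how high the barrier is, how long C6-C7 is at the transition state, and where on the path that transition state lies. The drawing answers none of them by itself, and a forecast has to reason its way to each.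

The forecaster reasoned that the methoxy oxygen should lower the barrier by stabilising partial positive character at C7 as C6-C7 lengthens. It concluded that the barrier should sit somewhat below that of a bare cyclobutenone. The forecaster argued that opening the ring and forming the ketene should supply a strong driving force, so the transition state should not be late. C6-C7 was expected to be stretched well beyond a single bond and still unsevered. The forecaster concluded that the transition state would be central between the closed ring and the open vinylketene.

How high, then, is the summit? The answer needs a convention: what follows is electronic energy at PBE0-D3(BJ)/def2-TZVP on geometries from B3LYP-D3(BJ)/def2-SVP in the gas phase wherever nothing else is named, with each barrier counted from the reactant at its lowest located minimum. For this opening the calculation gives a barrier of 24.4 kcal/mol in electronic energy above the reactant at its lowest located minimum at PBE0-D3(BJ)/def2-TZVP//B3LYP-D3(BJ)/def2-SVP in the gas phase. The blind forecast of 26.0 kcal/mol for the barrier in electronic energy above the reactant at its lowest located minimum at PBE0-D3(BJ)/def2-TZVP//B3LYP-D3(BJ)/def2-SVP in the gas phase lies 1.6 kcal/mol over the calculated value and counts as a hit.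

What does the step return overall? Its energy balance comes to a reaction energy of -5.4 kcal/mol in electronic energy between the separate, relaxed molecules of the two sides at PBE0-D3(BJ)/def2-TZVP//B3LYP-D3(BJ)/def2-SVP in the gas phase.

Now the breaking bond, measured as a distance. The optimised structures have a C6-C7 distance of 1.59 Å at the reactant end of the path and a C6-C7 distance of 2.14 Å at the transition state. The forecast of 2.12 Å for C6-C7 is 0.02 Å shorter than the calculated value and counts as a hit.

A distance speaks for one bond only, and four bonds change. A second measure is needed. By bond order is meant the Wiberg bond order in the IAO basis, by charge the IAO charge, at B3LYP-D3(BJ)/def2-SVP. The optimised transition state has C6-C7 with a bond order of 0.36 at the transition state and C4-C5 with a bond order of 1.43. Beside these stand C6-C4 with a bond order of 1.34 and C5-C7 with a bond order of 1.29. C6-C7 has covered 62% of the way to its product bond order. The path has a single stage. On the position of the saddle point, the blind forecast that the transition state would be central does not hold: the saddle point is late.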